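Notes for later, one pair. The cyano member: `N#CC[C:9]1([F:4])[N:5]=[N:2]1>>N#CC[C:9][F:4].[N:5]#[N:2]`. The formyl member: `O=CC[C:9]1(F)[N:5]=[N:2]1>>O=CC[C:9]F.[N:5]#[N:2]`. The two reactions shown share their class: either one, taken from left to right as drawn, is a loss of dinitrogen from a diazirine to a carbene.

Single change between the two structures: the cyano group of the cyano member is a formyl group in the formyl member. Left-hand side in each: one molecule, a diazirine with a three-membered ring. That ring is C9, N5 and N2, with N5 and N2 doubly bonded, and C9 carries fluorine and a methylene carbon. Right-hand side in each: two molecules, dinitrogen from N5 and N2, and the carbene with C9 as its carbene carbon. Gone on the right: C9-N5 and C9-N2, the two bonds that break. New on the right: the triple bond N5-N2, double on the left. The changed group sits on the methylene carbon on both sides of the arrow, so one carbon stands between it and C9, and it is on none of the atoms whose bonds change.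

The reaction energies compared are electronic ones, from the single level B3LYP-D3(BJ)/def2-SVP; two reaction energies within 1.0 kcal/mol of each other are too close to call; otherwise the more negative one is named as the lower; for both members the reaction energy is taken between the separate, relaxed molecules of the two sides, right-hand side less left-hand side; the structures of reactants and products were optimised once, in the gas phase, and both media use them. In the gas phase the cyano member shows a reaction energy of 12.1 kcal/mol, the formyl member one of 13.8 kcal/mol: the cyano member is lower in reaction energy by 1.7 kcal/mol. In a conductor-like polarizable continuum model of toluene the reaction energy of the cyano member is 11.2 kcal/mol and that of the formyl member 13.1 kcal/mol: a difference of 1.9 kcal/mol, and the cyano member lies lower. The formyl member's reaction energy less the cyano member's equals the energy of an exchange on paper, in which the formyl member's reaction runs forwards and the cyano member's backwards. The shifts from the gas phase to the conductor-like model of toluene are -0.9 kcal/mol (the cyano member) and -0.7 kcal/mol (the formyl member); that takes the difference from +1.7 kcal/mol to +1.9 kcal/mol: a change of 0.2 kcal/mol. Within the class (75 counted pairs from 57 reactions), a reaction energy shifts by 0.9 kcal/mol in the median, a difference by 0.1 kcal/mol (sizes only); eight in ten differences change by 0.3 kcal/mol at most; ranking is possible in the gas phase for 55 pairs: in the conductor-like model of toluene the ranking comes out the same in 54, opposite in none, too close to call in 1; this pair is one of the pairs counted for the class. Given a further pair from this class, the difference in the gas phase is kept as the estimate in the conductor-like model of toluene, with 0.3 kcal/mol either way covering eight cases out of ten; the lower member stays the lower in 54 of 55 pairs that can be ranked; a difference changes by 0.1 kcal/mol in the median, a reaction energy on its own shifts by 0.9 kcal/mol: at least twice as much; whether the continuum model is right in itself, these counts do not say. Carried over unchanged, this pair's difference would be off by 0.2 kcal/mol, within the 0.3 kcal/mol allowed; the cyano member stays the lower member, in the gas phase and in the conductor-like model of toluene.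

How often such an estimate holds was counted on some computed cases of the class; for further cases it may hold less often.

B3LYP-D3(BJ)/def2-SVP puts the gas-phase reaction energies too high: on the same geometries ωB97M-V/def2-TZVP gives +5.9 kcal/mol for the cyano member and +7.6 kcal/mol for the formyl member.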